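What changes in each of the two ring compounds below, and what does the calculation find when the two reactions are set side by side?

The first reaction is `C#CC1=CC[O:7][CH2:13]1>>C#CC1=CC[O+:7]=[C-:13]1.[H][H]`, and the second reaction is `C[c:3]1[n:8][nH:5][c:10](=[O:11])[nH:6]1>>[O+:11]#[C-:10].[H]/[N:5]=[N:8]/[C:3](C)=[N:6]/[H]`.

The first reaction starts from a five-membered ring of four carbons and one oxygen, O7. An ethynyl group hangs on one ring carbon, and that carbon carries a double bond to the neighbouring ring carbon, which bears one hydrogen. The next ring carbon is a methylene group joined to O7. On the other side of O7 stands C13, a second methylene group, which closes the ring back to the carbon with the ethynyl group. Hydrogens therefore sit at the end of the ethynyl group, on the alkene carbon and on both methylene groups. The change happens at C13, which gives up H13a and H13b. C13-H13a and C13-H13b break, and H13a-H13b forms: the two hydrogens leave the ring bonded to each other, as dihydrogen. O7-C13 rises to a double bond. In the drawn product the ring is still closed, with all five ring atoms in place, and the ethynyl group and the carbon-carbon double bond are unchanged. The other methylene group keeps its hydrogens. What is new is a pair of formal charges: plus on O7 and minus on C13, which now bears no hydrogen.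

The level is ωB97M-V/def2-TZVP on geometries from B3LYP-D3(BJ)/def2-SVP in the gas phase throughout; each barrier is counted from the minimum at the reactant end of the path. Temperature 298.15 K; zero-point and thermal terms from a frequency calculation at B3LYP-D3(BJ)/def2-SVP. From electronic energy to free energy, the first reaction's barrier in kcal/mol reads 87.0 (electronic energy), 80.4 (zero-point energy added), 80.4 (enthalpy), 80.8 (free energy, harmonic, 1 atm), 80.7 (free energy, low modes after Grimme, 1 M).

The second reaction starts from a five-membered ring of two carbons and three nitrogens. C3 carries a methyl group and is bonded to N8 and N6 in the ring. N8 bears no hydrogen and is bonded on to N5, which bears one. C10 stands between N5 and N6, N6 bears one hydrogen too, and C10 carries O11 as a carbonyl oxygen. C10-N6 and N5-C10 break, which opens the ring on both sides of C10. C10 and O11 depart as carbon monoxide: C10-O11, a double bond in the ring compound, is drawn triple in the product, with a negative formal charge on C10 and a positive one on O11. What stays behind is an open chain. N8-N5 rises to a double bond, C3-N6 rises to a double bond, and C3-N8 drops to a single bond. Read along the chain, N5 bears its hydrogen and is double-bonded to N8; N8 is single-bonded to C3; C3 keeps the methyl group and is double-bonded to N6, which bears its hydrogen. The hydrogens on N5 and N6 stay on their nitrogens, and the hydrogens of the methyl group stay on their carbon.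

From electronic energy to free energy, the second reaction's barrier in kcal/mol reads 82.3 (electronic energy), 78.4 (zero-point energy added), 79.0 (enthalpy), 77.2 (free energy, harmonic, 1 atm), 77.4 (free energy, low modes after Grimme, 1 M). Moving the standard state from 1 atm to 1 M leaves both free-energy barriers as they are: in each reaction one species goes in and one saddle point comes out. Apart from the standard state, the last step moves the first reaction's barrier by about -0.2 and the second's by about +0.3 kcal/mol: the low modes' treatment after Grimme.

Now the drawings side by side. Both starting rings have five ring atoms, and each carries one carbon group: an ethynyl group on the one, a methyl group on the other. Neither group takes part in the drawn change. The ring atoms differ: one oxygen among four carbons in the first reaction, three nitrogens beside two carbons in the second, and the carbonyl group belongs to the second alone. Formal charges appear in both drawn products: on the ring in the first reaction, on carbon monoxide in the second. The ring outlasts the change in the first reaction and is gone at the end of the second. The bonds that break sit differently as well. In the first reaction both run from one ring carbon out to hydrogen. In the second reaction both are ring bonds at one ring carbon, and that carbon leaves with its oxygen.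

With both rings on the page, one or more of the bonds that form or break in the first reaction end at a hydrogen atom, in the second reaction none does; both start from one molecule and end as more than one; the two are paired because their electronic barriers lie within 5.0 kcal/mol, their heavy atoms within three, they share no molecule and are not of one class. The first reaction's barrier is the higher in both: by 4.7 kcal/mol in electronic energy and by 3.3 kcal/mol in free energy (low modes after Grimme, 1 M), a gap narrower by 1.4 kcal/mol. Step by step, the first reaction's barrier less the second's changes by -2.7 with zero-point energy, by -0.6 on the way to enthalpy, by +2.2 on the way to free energy and by -0.3 kcal/mol in the last step; a plus raises the first reaction's barrier against the second's. Of the four steps zero-point energy moves the gap most; among pairs of this kind (a hydrogen at the changing bonds in one reaction alone; both from one molecule to more than one) chosen as this one is, computed alike, in which one step leads at all, it is that step in 81 of every 100; what zero-point energy gives, the step to free energy takes back in part. With zero-point energy the first reaction's barrier changes by -6.6 and the second reaction's by -3.9 kcal/mol: the lower step is the first reaction's.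

The bond C13-H13a sits on the ring carbon that stands between O7 and the carbon bearing the ethynyl group.

The drawings show six bonds to hydrogen at the start of the first reaction and five at the start of the second. Above 2,500 cm-1 the first reaction has six modes in the reactant and four at the saddle point, the second five and five; in both the first count equals the number of bonds to hydrogen atoms; in the first reaction two bonds to hydrogen break, C13-H13a and C13-H13b, and two such modes are missing at the saddle point; in the second reaction none breaks and none is missing. The first reaction's zero-point step has -8.4 from the modes above 2,500 cm-1 and +1.8 kcal/mol from all other modes together, the second's -0.7 and -3.2 kcal/mol: the part of the modes above 2,500 cm-1 is the lower in the first reaction. The zero-point step is the lower where a hydrogen is among the atoms whose bonds form or break, as in 82 of 100 pairs of this kind; here every pair of the kind is counted, whichever step leads, and only the two zero-point steps are compared. The modes above 2,500 cm-1 are the stretches of the bonds to hydrogen; in the first reaction the two bonds to hydrogen that break have no such stretch at the saddle point, and these stretches' zero-point energy comes off the barrier; all other modes together close again 5.0 kcal/mol of the gap of 7.7 kcal/mol that the modes above 2,500 cm-1 put between the two zero-point steps.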